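`C[C:2](C)=[S+:8][O-:5].C[C:7]#[C:3]c1cccc(Cl)c1`

Which number do I quote as the barrier of this step, when I find several for one saddle point?

Start with the ring of five reacting atoms, C2, S8, O5, C7 and C3, and with the step as drawn: `C[C:2](C)=[S+:8][O-:5].C[C:7]#[C:3]c1cccc(Cl)c1>>C[C:2]1(C)[S:8][O:5][C:7](C)=[C:3]1c1cccc(Cl)c1`. The step drawn here, read from left to right, is a 1,3-dipolar cycloaddition of a sulfine (a thiocarbonyl oxide) to an alkyne. On the left, C2 carries two methyl groups and is double-bonded to S8. S8 bears the formal positive charge, and O5 bears the formal negative charge. In the other partner, C3 and C7 share a triple bond; C7 carries a methyl group and C3 carries the chlorophenyl ring. Two bonds form, C2-C3 and O5-C7. C2-S8 drops to a single bond. C3-C7 is drawn as a double bond on the right.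

Two questions now stand open. How high does the saddle point lie above the two separated molecules? And how does that figure move when the structures stay put and the energy method changes?

Every figure needs a stated setting. Here, the level is ωB97M-V/def2-TZVP//B3LYP-D3(BJ)/def2-SVP in the gas phase and the energies are given in electronic energy, unless something else is named; a barrier is counted from the separated molecules. For this saddle point the calculation arrives at a barrier in electronic energy above the separated molecules at ωB97M-V/def2-TZVP//B3LYP-D3(BJ)/def2-SVP in the gas phase that comes to 22.5 kcal/mol.

Now hold the structures fixed and change the energy method alone. The barrier in electronic energy above the separated molecules in the gas phase, always with the saddle point and the minima on both sides as optimised at B3LYP-D3(BJ)/def2-SVP, comes to 12.3 kcal/mol at B3LYP-D3(BJ)/def2-SVP, 16.9 kcal/mol at M06-2X/6-311+G(d,p), 17.3 kcal/mol at ωB97X-D/def2-SVP and 22.5 kcal/mol at ωB97M-V/def2-TZVP. Each of those figures belongs to one saddle point, and each travels with the name of its level.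

Take the level of the geometries as the reference. Then, in electronic energy in the gas phase, the change from B3LYP-D3(BJ)/def2-SVP to M06-2X/6-311+G(d,p)//B3LYP-D3(BJ)/def2-SVP raises the barrier, counted from the separated molecules, by 4.6 kcal/mol. The second comparison starts from that reference too: in electronic energy in the gas phase, the change from B3LYP-D3(BJ)/def2-SVP to ωB97X-D/def2-SVP//B3LYP-D3(BJ)/def2-SVP raises the barrier, counted from the separated molecules, by 5.0 kcal/mol.

Where does the step lead? On the right stands `C[C:7]1=[C:3](c2cccc(Cl)c2)[C:2](C)(C)[S:8][O:5]1`, a five-membered ring in which S8 links C2 and O5, while C3 and C7 share the double bond.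

The step has a reaction energy in electronic energy between the minima at the two ends of the path at ωB97M-V/def2-TZVP//B3LYP-D3(BJ)/def2-SVP in the gas phase that comes to -39.3 kcal/mol.

The step shows a reaction energy in electronic energy between the minima at the two ends of the path at B3LYP-D3(BJ)/def2-SVP in the gas phase that comes to -44.2 kcal/mol.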